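`C[C:7]1=[CH:3][C:9](=O)[C@@:4]1(C)Br`

Before anything can be said about this step, it has to be clear what sits where. C4 carries a methyl group and a bromine, and it is joined to the carbonyl carbon C9 and to C7. C7 carries the second methyl group and is drawn with a double bond to C3, which bears one hydrogen. C3 is joined to C9, so the four carbons make up a four-membered ring, and the oxygen on C9 lies outside it. The step, with labels on the reacting atoms, is `C[C:7]1=[CH:3][C:9](=O)[C@@:4]1(C)Br>>C/[C:7]([CH:3]=[C:9]=O)=[C:4](/C)Br`. The step drawn here, read from left to right, is an electrocyclic ring opening of a cyclobutenone to a vinylketene.

Which bonds have to change to get from the left side to the right? Comparing the two drawings settles that much. C9-C4 breaks. C9-C3 rises to a double bond, C7-C4 rises to a double bond, and C3-C7 drops to a single bond. The bromine and both methyl groups keep their carbons. The drawings give the bonds and nothing on the energies. They leave open how high the climb is, where along the path the top lies, and whether the changes run as one event.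

Here a forecast made from the structures alone is worth testing. A forecast is only worth something if it can fail, so each part of it gets its own number further on. The forecaster reasoned that electrons flow around a closed loop, so it concluded that the path would run in one smooth stage with no intermediate. The forecaster argued that relief of the ring angles would be partly offset by losing the conjugated ring ketone, and that the transition state would therefore sit near the middle of the path. The forecaster thought that an outward-turning bromine and the two methyl groups should trim the barrier of the unsubstituted ring, and it guessed a figure from that.

Every check needs a yardstick. Barriers are counted from the minimum at the reactant end of the path; unless something else is named they are given in electronic energy, in the gas phase, at B3LYP-D3(BJ)/def2-SVP. And for any talk of how far a bond has gone, the bond orders are of Wiberg's kind, in the IAO basis.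

Where, then, does the transition state lie? The transition state lies at 61% of the stretch of the path in which the bonds change. What is left of the breaking bond at that point? 61% into the stretch of the path in which the bonds change, the electronic energy at B3LYP-D3(BJ)/def2-SVP in the gas phase stands at 27.5 kcal/mol above the minimum at the reactant end of the path; C9-C4 is 2.12 Å long (bond order 0.37). And where along the stretch does the breaking bond reach the middle of its change? C9-C4 reaches half of its change at 54% of the stretch of the path in which the bonds change. Now the position of the saddle point can be judged. The blind forecast that the transition state would be central does not hold: judged by how far the bond changes have come, the transition state is late.

What does the climb cost? The calculation finds a barrier of 27.5 kcal/mol in electronic energy above the minimum at the reactant end of the path at B3LYP-D3(BJ)/def2-SVP in the gas phase. Recomputing the energy on that geometry yields a barrier of 30.3 kcal/mol in electronic energy above the minimum at the reactant end of the path at ωB97M-V/def2-TZVP//B3LYP-D3(BJ)/def2-SVP in the gas phase. Set against the first of these figures, the blind forecast of 25.0 kcal/mol for the barrier in electronic energy above the minimum at the reactant end of the path at B3LYP-D3(BJ)/def2-SVP in the gas phase lies 2.5 kcal/mol under the calculated value.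

Did the path run as one event, or does a break appear along it? The blind forecast that the path would run in one stage holds: along the path the bonds change in one stage.

One more look at the breaking bond is due, past the top. How much of C9-C4 survives towards the far edge of the stretch? 98% into the stretch of the path in which the bonds change, the electronic energy at B3LYP-D3(BJ)/def2-SVP in the gas phase stands at 18.7 kcal/mol above the minimum at the reactant end of the path; C9-C4 is 2.55 Å long (bond order 0.09). Is that where the step stops? The point at 98% of that stretch is not the path's end: its energy stands 15.9 kcal/mol above the minimum at the product end of the path. The step as a whole carries a reaction energy in electronic energy between the minima at the two ends of the path at B3LYP-D3(BJ)/def2-SVP in the gas phase that comes to 2.8 kcal/mol.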